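As drawn in `O=[S@:6]1[CH2:2][C:4](Cl)=[CH:5][CH2:8][O:3]1>>O=[S:6]=[O:3].Cl[C:4](=[CH2:2])[CH:5]=[CH2:8]`, S6 carries a doubly bonded oxygen outside the ring, C4 carries a chlorine, C5 carries one hydrogen, and C2 and C8 are methylene groups. As drawn, from left to right, this step is a retro-hetero-Diels-Alder loss of sulfur dioxide from a sultine to a diene. The reactant `O=[S@:6]1[CH2:2][C:4](Cl)=[CH:5][CH2:8][O:3]1` is a six-membered ring that runs from S6 through C2, C4, C5, C8 and O3 back to S6, and its one carbon-carbon double bond is C4-C5. S6 is bonded to three atoms, namely C2, O3 and the oxygen outside the ring, and it is drawn as a stereocentre. O3 bridges S6 and C8, so the ring oxygen links the sulfur to the methylene group C8. The chlorine-bearing carbon C4 stands next to C2, the methylene group bonded to sulfur. The hydrogen-bearing carbon C5 stands next to C8, the methylene group bonded to oxygen. Two bonds break in this step, C2-S6 and C8-O3, and these are the two links between the sulfur unit and the chain of four carbons. The ring therefore opens at both ends and gives two molecules. On the sulfur side, O3-S6 rises to a double bond, which leaves `O=[S:6]=[O:3]`, sulfur dioxide, with two doubly bonded oxygens on S6 and no bond to carbon. In the chain, C2-C4 and C5-C8 each rise to a double bond and C4-C5 drops to a single bond. This gives the diene `[CH2:8]=[CH:5][C:4](=[CH2:2])Cl`, in which C2 and C8 are methylene ends and C4 still bears the chlorine. Both barriers are electronic energies in the gas phase, counted from the reactant at its lowest located minimum, on geometries from B3LYP-D3(BJ)/def2-SVP. The transition state computed for this step is the exo one. 21.4 kcal/mol at B3LYP/def2-SVP, 21.1 kcal/mol at B3LYP-D3(BJ)/def2-SVP: this step's barrier moves by -0.3 kcal/mol between the two. Its class, 82 steps computed alike, has a median of -0.5 kcal/mol for that change, with eight of ten from -2.0 kcal/mol to +0.2 kcal/mol: this step lies inside that span. A small median move, -0.5 kcal/mol: what counts on a next step of this class computed alike is the allowance, 1.5 kcal/mol around the barrier at B3LYP/def2-SVP with the median added: it held in eight of ten or more of these steps. For this step too the sum came within the allowance: 20.9 kcal/mol, 0.2 kcal/mol from its barrier at B3LYP-D3(BJ)/def2-SVP; taken as it is, the barrier at B3LYP/def2-SVP misses that at B3LYP-D3(BJ)/def2-SVP by 0.3 kcal/mol; this step is one of the 82 steps counted.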